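Frontier orbitals open the question of which partner gives electrons in `[CH2:7]=[O+:1][O-:4].COCC1([OH:5])CCCC1>>COCC1([O:5][CH2:7][O:1][OH:4])CCCC1`, where partner A is `[CH2:7]=[O+:1][O-:4]`, which bears O1, O4 and C7, and partner B is `COCC1([OH:5])CCCC1`, which bears H5 and O5. The orbitals on one side are the HOMO of partner A at -6.7 eV at B3LYP-D3(BJ)/def2-SVP and the LUMO of partner A at -2.6 eV at B3LYP-D3(BJ)/def2-SVP. Facing them stand the HOMO of partner B at -7.0 eV at B3LYP-D3(BJ)/def2-SVP and the LUMO of partner B at 1.0 eV at B3LYP-D3(BJ)/def2-SVP.

The step drawn here, read from left to right, is an addition of the O-H bond of a single water or alcohol molecule across a carbonyl oxide, computed in the gas phase.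

What has to change in the drawn structures? In partner A, C7 is double-bonded to O1, and O1 is joined to O4. Partner B is a five-membered carbon ring, and one ring carbon bears a methoxymethyl group. That same carbon bears O5, and O5 bears H5. Two bonds form, C7-O5 and O4-H5, while O5-H5 breaks. C7-O1 drops to a single bond.

Which way do electrons pass between the partners? The two orbital pairings can be set side by side: the gap from the HOMO of partner A to the LUMO of partner B at B3LYP-D3(BJ)/def2-SVP, 7.8 eV, is larger than the gap from the HOMO of partner B to the LUMO of partner A at B3LYP-D3(BJ)/def2-SVP, 4.5 eV. Charges are IAO charges and bond orders are Wiberg bond orders in the IAO basis, at B3LYP-D3(BJ)/def2-SVP. In the calculation, partner B has given up 0.09 e of charge at the transition state, and partner A has taken up 0.09 e of charge at the transition state. On the oxygen of partner B, the values are a charge of -0.58 e on O5 at the reactant end of the path and a charge of -0.48 e on O5 at the transition state. On the terminal oxygen of partner A, they are a charge of -0.44 e on O4 at the reactant end of the path and a charge of -0.49 e on O4 at the transition state.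

Does the hydrogen move in a stage of its own? The path runs in one stage, and along the path O4-H5 and O5-H5 change together.

How long are the three bonds at the transition state? The optimised structure has C7-O5 at 2.03 Å and O4-H5 at 1.56 Å and O5-H5 at 1.04 Å at the transition state.

How far has each of them come? C7-O5 has made 31% of its change in bond order, and O4-H5 has made 14% of its change in bond order. For the breaking bond, O5-H5 has made 13% of its change in bond order. Where does this place the saddle point between the two ends? The three forming and breaking bonds have made 19% of their change in bond order on average, and the saddle point is early.

What does it cost to bend each partner into this shape? Unless the sentence names something else, read every energy as electronic energy at ωB97M-V/def2-TZVP on geometries from B3LYP-D3(BJ)/def2-SVP in the gas phase and every barrier as measured from the complex of the two partners. For the bending itself, the electronic distortion energy of partner A at B3LYP-D3(BJ)/def2-SVP in the gas phase, 12.0 kcal/mol, is larger than that of partner B, 8.0 kcal/mol. Set against that cost is an electronic interaction energy of -30.4 kcal/mol between the two distorted partners at the transition state at B3LYP-D3(BJ)/def2-SVP in the gas phase.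

How high is the climb? The calculation gives a barrier of 4.3 kcal/mol at ωB97M-V/def2-TZVP//B3LYP-D3(BJ)/def2-SVP in the gas phase, in electronic energy, above the complex of the two partners.

Where does the step end? Its end point comes with a reaction energy of -39.8 kcal/mol at ωB97M-V/def2-TZVP//B3LYP-D3(BJ)/def2-SVP in the gas phase, in electronic energy, between the minima at the two ends of the path.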